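The bonds to be made in `CC[C:7](C)=[N+:5]=[N-:8].COCC[C:6]#[CH:3]>>CC[C@:7]1(C)[N:5]=[N:8][C:6](CCOC)=[CH:3]1` are C7-C3 and N8-C6. C7 and N8 are the two ends of the chain of three atoms C7, N5 and N8, and C3 and C6 are the two carbons of the alkyne. C7 carries an ethyl and a methyl group, C3 carries a hydrogen, and C6 carries the methoxyethyl chain. As drawn, no bond breaks outright. C7-N5 drops to a single bond. C3-C6 is a triple bond on the left and a double bond in the product, whose ring holds the five atoms C7, N5, N8, C6 and C3.

As drawn, from left to right, this step is a 1,3-dipolar cycloaddition of a diazo compound to an alkyne.

The saddle point, where the reacting atoms form a ring of five atoms, and the minima on both sides were optimised at B3LYP-D3(BJ)/def2-SVP in gas phase. Every other level here is a single point on those geometries. How high is the barrier at the geometry's own level? What do the other levels give for this saddle point, and how far does each stand from that starting value?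

For the energies, what follows is electronic energy at B3LYP-D3(BJ)/def2-SVP in the gas phase, with each barrier counted from the separated molecules, wherever nothing else is named. The calculation starts from a barrier that comes to 10.9 kcal/mol above the separated molecules, in electronic energy at B3LYP-D3(BJ)/def2-SVP in the gas phase. The next single point gives a barrier that comes to 17.1 kcal/mol above the separated molecules, in electronic energy at B3LYP/6-31G(d)//B3LYP-D3(BJ)/def2-SVP in the gas phase. Another level yields a barrier that comes to 12.8 kcal/mol above the separated molecules, in electronic energy at M06-2X/6-31G(d)//B3LYP-D3(BJ)/def2-SVP in the gas phase. Beside it stands a barrier that comes to 16.1 kcal/mol above the separated molecules, in electronic energy at M06-2X/def2-TZVP//B3LYP-D3(BJ)/def2-SVP in the gas phase. The list goes on with a barrier that comes to 12.6 kcal/mol above the separated molecules, in electronic energy at PBE0-D3(BJ)/def2-TZVP//B3LYP-D3(BJ)/def2-SVP in the gas phase. It closes with a barrier that comes to 14.4 kcal/mol above the separated molecules, in electronic energy at ωB97X-D/6-311+G(d,p)//B3LYP-D3(BJ)/def2-SVP in the gas phase.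

Now the whole step, from the diazo compound and the alkyne to the ring. The geometry's own level gives a reaction energy that comes to -56.2 kcal/mol between the separate, relaxed molecules of the two sides, in electronic energy at B3LYP-D3(BJ)/def2-SVP in the gas phase. The single points on those minima give a reaction energy that comes to -50.9 kcal/mol between the separate, relaxed molecules of the two sides, in electronic energy at B3LYP/6-31G(d)//B3LYP-D3(BJ)/def2-SVP in the gas phase. Next stands a reaction energy that comes to -61.5 kcal/mol between the separate, relaxed molecules of the two sides, in electronic energy at M06-2X/6-31G(d)//B3LYP-D3(BJ)/def2-SVP in the gas phase. Beside it comes a reaction energy that comes to -53.2 kcal/mol between the separate, relaxed molecules of the two sides, in electronic energy at M06-2X/def2-TZVP//B3LYP-D3(BJ)/def2-SVP in the gas phase. The calculation continues with a reaction energy that comes to -59.9 kcal/mol between the separate, relaxed molecules of the two sides, in electronic energy at PBE0-D3(BJ)/def2-TZVP//B3LYP-D3(BJ)/def2-SVP in the gas phase. The last entry is a reaction energy that comes to -59.0 kcal/mol between the separate, relaxed molecules of the two sides, in electronic energy at ωB97X-D/6-311+G(d,p)//B3LYP-D3(BJ)/def2-SVP in the gas phase.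

Back to the saddle point, level by level, in the order used for the barriers. Set against B3LYP-D3(BJ)/def2-SVP, B3LYP/6-31G(d)//B3LYP-D3(BJ)/def2-SVP raises the barrier, counted from the separated molecules, by 6.2 kcal/mol; both barriers are in electronic energy in the gas phase. Set against B3LYP-D3(BJ)/def2-SVP, M06-2X/6-31G(d)//B3LYP-D3(BJ)/def2-SVP raises the barrier, counted from the separated molecules, by 1.9 kcal/mol; both barriers are in electronic energy in the gas phase. Set against B3LYP-D3(BJ)/def2-SVP, M06-2X/def2-TZVP//B3LYP-D3(BJ)/def2-SVP raises the barrier, counted from the separated molecules, by 5.2 kcal/mol; both barriers are in electronic energy in the gas phase. Set against B3LYP-D3(BJ)/def2-SVP, PBE0-D3(BJ)/def2-TZVP//B3LYP-D3(BJ)/def2-SVP raises the barrier, counted from the separated molecules, by 1.7 kcal/mol; both barriers are in electronic energy in the gas phase. Set against B3LYP-D3(BJ)/def2-SVP, ωB97X-D/6-311+G(d,p)//B3LYP-D3(BJ)/def2-SVP raises the barrier, counted from the separated molecules, by 3.5 kcal/mol; both barriers are in electronic energy in the gas phase.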